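What sits on the reacting atoms of this step, and which bonds are new on the product side?

The groups at those atoms can be read straight off the drawing: `c1cncc([C:1]([CH:8]=[C:10]=[O:9])=[O:7])c1.C1C[C:4](=[O:6])C1>>c1cncc([C:1]2=[CH:8][C:10](=[O:9])[O:6][C:4]3(CCC3)[O:7]2)c1`.

As drawn, from left to right, this step is a [4+2] cycloaddition of an alpha-oxoketene with a carbonyl compound to a 1,3-dioxin-4-one.

Take the left side, where two molecules stand. One has a pyridine ring, and the ring carbon that carries C1 is separated from the ring nitrogen by one ring carbon. C1 is a ketone carbon: it holds O7 and is joined to C8, a carbon with one hydrogen. C8 is joined in turn to C10, the ketene carbon, which holds O9. The other molecule is cyclobutanone, a four-membered ring with one carbonyl group. Its carbonyl carbon C4 holds O6 and has a methylene group on each side.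

The right side is one molecule. Two bonds form: O7-C4 joins the ketone oxygen to the carbonyl carbon of cyclobutanone, and C10-O6 joins the ketene carbon to the oxygen of cyclobutanone. The new ring has six members. Its atoms, in sequence round the ring, are C1, C8, C10, O6, C4 and O7.

C4-O6 drops to a single bond, and so does O7-C1. C8-C10 drops to a single bond as well, and C1-C8 rises to a double bond. In the product, C4 carries O6 and O7 and is the one atom shared by the two rings. C10 carries O9 and O6, an ester group inside the ring. C1 carries the pyridine ring and O7.

Each reaction energy is taken between the separate, relaxed molecules of the two sides; the geometries come from B3LYP-D3(BJ)/def2-SVP and stay the same at both levels; the comparison is of electronic energies in the gas phase.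

For this step the calculation gives a reaction energy of -30.3 kcal/mol at B3LYP-D3(BJ)/def2-SVP and of -22.9 kcal/mol at B3LYP-D3(BJ)/def2-TZVP; the shift is +7.4 kcal/mol.

Over 473 counted steps of this class, the median shift is +7.6 kcal/mol and eight of ten fall between +6.4 kcal/mol and +9.2 kcal/mol; this step, one of those counted, lies inside that span.

For a further step of this class, add 7.6 kcal/mol to the value at B3LYP-D3(BJ)/def2-SVP, and the result estimates that step's reaction energy at B3LYP-D3(BJ)/def2-TZVP, usually to within 1.6 kcal/mol, that span's farthest reach from its median; that margin is on the change of level alone.

Worked on this step, -30.3 kcal/mol plus 7.6 kcal/mol makes -22.7 kcal/mol; at B3LYP-D3(BJ)/def2-TZVP the calculation gives -22.9 kcal/mol; the difference, 0.2 kcal/mol, is inside the margin.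

How often such an estimate holds was counted on some computed cases of the class; for further cases it may hold less often.

This step's reaction energy is better taken from ωB97M-V/def2-TZVP, which on the same geometries gives -28.9 kcal/mol.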